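`[H]/N=C/[C:1](=C)[N+:6]#[C-:3]`

C1-C3 has to form and C1-N6 has to break, in `[H]/N=C/[C:1](=C)[N+:6]#[C-:3]>>[H]/N=C/[C:1](=C)[C:3]#[N:6]`. A class here gathers steps in which the same bonds change; in this step a carbon-carbon bond forms and a carbon-nitrogen bond breaks; its fellow members are steps that start from one molecule, from a public data set, recomputed here. Of a structure only the changing bonds, and which of them have an atom in common, decide on membership; 10 non-hydrogen atoms is the largest member's size. The reactant is a small open chain of six non-hydrogen atoms. An imine nitrogen, carrying one hydrogen, is double-bonded to a carbon that also carries one hydrogen. That carbon is joined by a single bond to C1. C1 is the branching atom and carries no hydrogen: it holds a terminal methylene group through a double bond, and its third neighbour is N6. N6 is the nitrogen of an isocyano group, attached to C1 by a single bond and triple-bonded to C3, the end atom of that group. As drawn, N6 bears a formal positive charge and C3 a formal negative charge. C1 and C3 share N6 as a common neighbour and have no bond to each other in the reactant. In the product, a new C1-C3 bond gives C1 a cyano group. C1-N6 is lost, N6 is now the end atom and bears C3 alone, and neither atom carries a formal charge. Measured from the minimum at the reactant end of the path, the two barriers share one level, B3LYP-D3(BJ)/def2-SVP in the gas phase, which also gave geometries and harmonic frequencies; in this class one molecule passes through the saddle point. At absolute zero the vibrations still hold energy, the zero-point energy; its change up to the saddle point corrects the electronic barrier. In electronic energy the barrier is 41.8 kcal/mol, with zero-point energy 40.1 kcal/mol: this step's correction comes to -1.7 kcal/mol. 135 of this class's steps give a median correction of -1.7 kcal/mol; their middle four fifths span -2.8 kcal/mol to -1.0 kcal/mol; the step told here lies inside that range. With only the electronic barrier of a further step in hand: take off 1.7 kcal/mol, keep 1.1 kcal/mol as margin; at least four of five counted steps lay inside. Here: 41.8 kcal/mol less 1.7 kcal/mol leaves 40.1 kcal/mol, against 40.1 kcal/mol computed: 0.0 kcal/mol apart, inside the margin.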